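Across seven alkynes that differ in one group, what changes from member to member along with the barrier of the azide addition?

Start with the propyl member, drawn with its labels: `CC[N:7]=[N+:2]=[N-:3].CCCC[C:1]#[CH:8]>>CCCC[c:1]1[n:7](CC)[n:2][n:3][cH:8]1`. The azide is `CC[N:7]=[N+:2]=[N-:3]`, with the ethyl group on N7, N2 in the middle and N3 at the end. The alkyne is `CCCC[C:1]#[CH:8]`: C8 is the terminal carbon with its hydrogen, and C1 carries the chain. Two bonds form, N7-C1 and N3-C8, and as drawn no bond breaks. The product, `CCCC[c:1]1[cH:8][n:3][n:2][n:7]1CC`, has a five-membered ring made of N7, N2, N3, C8 and C1, with the ethyl group on N7 and the chain on the neighbouring C1. All seven members share this azide and this pair of new bonds.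

The difference sits one carbon away from the reacting atoms. In every alkyne C1 bears a methylene, and the varied group hangs on that methylene. Sorting by what is drawn gives three sets. The propyl member stands alone, with a plain carbon chain. Three members have a carbonyl in an open chain. The ethoxycarbonyl alkyne `C#CCC(=O)OCC` has the carbonyl carbon directly on the methylene. The methoxycarbonyloxy alkyne `C#CCOC(=O)OC` has an oxygen in between, and that oxygen is the one atom in the series joined to this methylene that is a non-carbon. The acetoxymethyl alkyne `C#CCCOC(C)=O` has a second methylene and an oxygen in between. The last three carry a ring on the methylene. The 3-pyridyl alkyne `C#CCc1cccnc1` has a six-membered ring with one nitrogen. The oxazol-2-yl alkyne `C#CCc1ncco1` has a five-membered ring with an oxygen and a nitrogen, attached at the carbon between them. The 1,3-dioxolan-2-yl alkyne `C#CCC1OCCO1` has a five-membered ring with two oxygens, also attached at the carbon between them.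

How high is the climb in each? For all energies here, the level is ωB97M-V/def2-TZVP//B3LYP-D3(BJ)/def2-SVP in the gas phase and the energies are given in electronic energy, unless something else is named; a barrier is counted from the separated molecules. Starting with the barriers, the lowest barriers in electronic energy above the separated molecules at ωB97M-V/def2-TZVP//B3LYP-D3(BJ)/def2-SVP in the gas phase in the series are about the same: 16.6 kcal/mol for the 3-pyridyl member, 16.9 kcal/mol for the methoxycarbonyloxy member, 17.0 kcal/mol for the ethoxycarbonyl member and 17.0 kcal/mol for the oxazol-2-yl member. Two more members come as a pair: the barrier in electronic energy above the separated molecules at ωB97M-V/def2-TZVP//B3LYP-D3(BJ)/def2-SVP in the gas phase for the propyl member, 19.8 kcal/mol, and that for the acetoxymethyl member, 19.1 kcal/mol, are about the same. That leaves one alkyne, with a barrier of 18.5 kcal/mol in electronic energy above the separated molecules at ωB97M-V/def2-TZVP//B3LYP-D3(BJ)/def2-SVP in the gas phase for the 1,3-dioxolan-2-yl member. The whole series spans a range of 3.2 kcal/mol between the lowest and the highest value of the barrier in electronic energy above the separated molecules at ωB97M-V/def2-TZVP//B3LYP-D3(BJ)/def2-SVP in the gas phase in the series.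

What does the saddle point look like, then? One definition to keep at hand: by bond order is meant the Wiberg bond order in the IAO basis, by charge the IAO charge, at B3LYP-D3(BJ)/def2-SVP. The transition state is early in all seven members. How far have the two new bonds come in the propyl member? There, N7-C1 stands at 21% of its change in bond order at the transition state of the propyl member, and N3-C8 stands at 23% of its change in bond order. N3-C8 and N7-C1 are about equally far along at the transition state of the propyl member. Now a ring-bearing member for contrast: N7-C1 stands at 20% of its change in bond order at the transition state of the 3-pyridyl member, and N3-C8 stands at 24% of its change in bond order. N3-C8 and N7-C1 are about equally far along at the transition state of the 3-pyridyl member.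

And N3-C8 itself, how long is it at the saddle point? The optimised structure of the plain chain has an N3-C8 distance of 2.16 Å at the transition state of the propyl member. The carbonyl set has an N3-C8 distance of 2.10 Å at the transition state of the acetoxymethyl member, an N3-C8 distance of 2.11 Å at the transition state of the ethoxycarbonyl member and an N3-C8 distance of 2.16 Å at the transition state of the methoxycarbonyloxy member. The ring set has an N3-C8 distance of 2.12 Å at the transition state of the 3-pyridyl member, an N3-C8 distance of 2.12 Å at the transition state of the oxazol-2-yl member and an N3-C8 distance of 2.14 Å at the transition state of the 1,3-dioxolan-2-yl member.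

What about the charge on C1, the carbon that bears the methylene? In rising order of the charge on C1 at the transition state: the methoxycarbonyloxy member, -0.04 e; the oxazol-2-yl member, -0.01 e, and the propyl member, -0.01 e, and the 1,3-dioxolan-2-yl member, 0.00 e, and the 3-pyridyl member, 0.00 e, and the acetoxymethyl member, 0.00 e, and the ethoxycarbonyl member, 0.00 e, about the same.

Now the reaction energies, going through the three groups in turn. In the calculation the plain chain comes with a reaction energy for the propyl member of -75.0 kcal/mol in electronic energy between the separate, relaxed molecules of the two sides at ωB97M-V/def2-TZVP//B3LYP-D3(BJ)/def2-SVP in the gas phase. Opening the carbonyl group is a reaction energy for the acetoxymethyl member of -76.9 kcal/mol in electronic energy between the separate, relaxed molecules of the two sides at ωB97M-V/def2-TZVP//B3LYP-D3(BJ)/def2-SVP in the gas phase. Beside it stands a reaction energy for the ethoxycarbonyl member of -77.7 kcal/mol in electronic energy between the separate, relaxed molecules of the two sides at ωB97M-V/def2-TZVP//B3LYP-D3(BJ)/def2-SVP in the gas phase. The third alkyne with a carbonyl has a reaction energy for the methoxycarbonyloxy member of -78.2 kcal/mol in electronic energy between the separate, relaxed molecules of the two sides at ωB97M-V/def2-TZVP//B3LYP-D3(BJ)/def2-SVP in the gas phase. Among the ring-bearing alkynes, the six-membered ring brings a reaction energy for the 3-pyridyl member of -77.9 kcal/mol in electronic energy between the separate, relaxed molecules of the two sides at ωB97M-V/def2-TZVP//B3LYP-D3(BJ)/def2-SVP in the gas phase. The ring with oxygen and nitrogen brings a reaction energy for the oxazol-2-yl member of -78.1 kcal/mol in electronic energy between the separate, relaxed molecules of the two sides at ωB97M-V/def2-TZVP//B3LYP-D3(BJ)/def2-SVP in the gas phase. The ring with two oxygens brings a reaction energy for the 1,3-dioxolan-2-yl member of -78.3 kcal/mol in electronic energy between the separate, relaxed molecules of the two sides at ωB97M-V/def2-TZVP//B3LYP-D3(BJ)/def2-SVP in the gas phase.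

Does the reaction energy go along with the barrier here?

Among the seven members, in every pair that differs in both, the lower barrier in electronic energy above the separated molecules at ωB97M-V/def2-TZVP//B3LYP-D3(BJ)/def2-SVP in the gas phase goes with the lower reaction energy between the separate, relaxed molecules of the two sides; in six further pairs the barrier differs though the reaction energy does not.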